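Look with me at the reaction as drawn: `C[C@@H:5]1/[C:1](=N/O)[CH2:2][NH:9]1>>C[CH:5]=[C:1]=NO.[NH:9]=[CH2:2]`. What sits on the reacting atoms? C5 carries a methyl group and one hydrogen, C1 carries the oxime group, C2 carries two hydrogens, and N9 carries one hydrogen. The steps of its class are taken from two public data sets and computed anew: those in which the same pattern of bonds between the same elements forms, breaks and changes in order.

What is the starting molecule? It is `C[C@H:5]1[NH:9][CH2:2]/[C:1]1=N\O`, a four-membered ring of three carbons and one nitrogen. Walk round it with me: C1 is bonded to C2, C2 to N9, N9 to C5, and C5 back to C1. Outside the ring, C1 has a double bond to the oxime nitrogen, and that nitrogen holds an oxygen bearing one hydrogen. The drawing also fixes the configuration at C5 and the geometry of the oxime double bond.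

Which bonds change, then? Two bonds break, C2-C1 and C5-N9, and you can check on your drawing that they share no atom. C5-C1 rises to a double bond, and N9-C2 rises to a double bond. At the saddle point, the reacting atoms form a ring of four atoms.

What do you have on the right? The ring is gone, and two molecules stand in its place. One is `C[CH:5]=[C:1]=NO`: C1 now bears two double bonds, one to C5 and one to the oxime nitrogen, while C5 bears the methyl group and its hydrogen and is no longer a stereocentre. The other is the imine `[CH2:2]=[NH:9]`, with two hydrogens on C2 and one on N9.

Barriers from the minimum at the reactant end of the path, in electronic energy, in the gas phase, on geometries optimised at B3LYP-D3(BJ)/def2-SVP. Between M06-2X/def2-TZVP and ωB97M-V/def2-TZVP this step's barrier moves by -0.1 kcal/mol: from 67.5 kcal/mol to 67.4 kcal/mol. The 85 steps of its class computed alike show +0.6 kcal/mol in the median for that change, eight of ten between -0.3 kcal/mol and +1.7 kcal/mol: this step lies inside that span. Add the class's median to a barrier at M06-2X/def2-TZVP: in eight of ten or more of these steps the sum lay within 1.1 kcal/mol of the barrier at ωB97M-V/def2-TZVP; on a next step of the class allow for as much. On this step itself 67.5 kcal/mol with the median added gives 68.1 kcal/mol, 0.7 kcal/mol from the 67.4 kcal/mol at ωB97M-V/def2-TZVP: within that allowance; with nothing added the two barriers lie 0.1 kcal/mol apart; this step is itself among the 85 steps counted.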